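`N#C[C:2]#[N+:3][O-:5].C/[CH:8]=[CH:6]\CO>>C[C@@H:8]1[O:5][N:3]=[C:2](C#N)[C@@H:6]1CO`

`N#C[C:2]#[N+:3][O-:5].C/[CH:8]=[CH:6]\C#N>>C[C@@H:8]1[O:5][N:3]=[C:2](C#N)[C@@H:6]1C#N`

Each of the two reactions drawn here, read from left to right, is a 1,3-dipolar cycloaddition of a nitrile oxide to an alkene.

Same in both the hydroxymethyl member and the cyano member: the nitrile oxide, with a cyano group on C2, C2 triple-bonded to N3, and N3 bonded to O5, drawn with a positive formal charge on N3 and a negative one on O5. Same too is the core of the alkene: C6 double-bonded to C8, a hydrogen on each of these carbons, and a methyl group on C8. Two bonds form in both members: C2-C6 and O5-C8. C6-C8 drops to a single bond, and C2-N3, drawn triple in the nitrile oxide, is drawn double in the product. No bond breaks outright as drawn, and the product carries no formal charges.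

The one change is the group on C6: the hydroxymethyl member has a hydroxymethyl group there, the cyano member a cyano group. In both, that group sits directly on an atom that gains a bond. Each product is a five-membered ring running O5, N3, C2, C6, C8, with a cyano group on C2, the methyl group on C8 and the varied group on C6. The cyano member's product therefore has two cyano groups, on neighbouring ring carbons.

The numbers compared are electronic energies at B3LYP-D3(BJ)/def2-SVP; one set of geometries, from the gas phase, serves both media; no lower barrier is named where the two lie within 1.0 kcal/mol; either member's barrier starts from the separated molecules.

The hydroxymethyl member's barrier stands at 7.5 kcal/mol and the cyano member's at 12.2 kcal/mol in the gas phase; the hydroxymethyl member's is the lower by 4.7 kcal/mol.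

In a conductor-like polarizable continuum model of acetonitrile the barrier is 8.0 kcal/mol for the hydroxymethyl member and 12.8 kcal/mol for the cyano member; the hydroxymethyl member's is the lower by 4.8 kcal/mol.

The hydroxymethyl member's barrier moves by +0.5 kcal/mol from the gas phase to the conductor-like model of acetonitrile, the cyano member's by +0.6 kcal/mol; the gap, the cyano member's barrier less the hydroxymethyl member's, goes from +4.7 kcal/mol to +4.8 kcal/mol: a move of 0.1 kcal/mol.

Among 781 counted pairs that 884 reactions of the class form, a barrier's move has a median size of 1.6 kcal/mol, a gap's move one of 0.3 kcal/mol, and eight of ten gaps move by no more than 0.7 kcal/mol; counted over the 445 pairs whose gap is called in the gas phase: the same order in the conductor-like model of acetonitrile in 388, the other order in 1, too close to call in 56; this pair is one of those counted.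

With a further pair of the class in view, the gap in the conductor-like model of acetonitrile is estimated as the gap in the gas phase, plus or minus 0.7 kcal/mol in eight cases of ten; the barriers themselves move at least twice as far: 1.6 kcal/mol in the median against 0.3 kcal/mol; these numbers leave aside how near the continuum model comes to the truth.

The gap of this pair moves by 0.1 kcal/mol, which lies within the 0.7 kcal/mol of eight in ten; and the order stands: the lower barrier is the hydroxymethyl member's in the gas phase and in the conductor-like model of acetonitrile.

How often such an estimate holds was counted on some computed cases of the class; for further cases it may hold less often.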